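Question: which bonds change, and between which atoms, in `C[Si](C)(C)[C:6]1=[CH:1][N:3](C)[C:4](=[O:9])[C:2]1=O>>C[Si](C)(C)[C:6](/[CH:1]=[N:3]/C)=[C:2]=O.[C-:4]#[O+:9]`, and what barrier does this step carry?

As drawn, from left to right, this step is a loss of carbon monoxide from a pyrrole-2,3-dione to an imidoylketene.

The bonds to break are N3-C4 and C4-C2, and no bond is drawn as forming between atoms that were unbonded. The reactant is a five-membered ring of N3, C4, C2, C6 and C1. N3 carries a methyl group, C6 a trimethylsilyl group and C1 one hydrogen. C4 and C2 are neighbouring carbonyl carbons of the ring, C4 holding O9 and C2 an unlabelled oxygen. Breaking both ring bonds at C4 releases that carbon with O9 as carbon monoxide, `[C-:4]#[O+:9]`, drawn with a negative charge on C4 and a positive charge on O9. C4-O9 rises from a double to a triple bond. The remaining product, `C/[N:3]=[CH:1]/[C:6](=[C:2]=O)[Si](C)(C)C`, is an open chain. N3-C1 rises to a double bond. C6-C1 drops to a single bond. C2-C6 rises to a double bond, and C2 ends up bonded to C6 and its oxygen alone, as the central carbon of the ketene unit.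

A barrier is counted from the reactant at its lowest located minimum; the geometries are those optimised in the gas phase, and a solvent model enters by single-point energies on them; the level is B3LYP-D3(BJ)/def2-SVP throughout, and the kind of energy is electronic. For this step the calculation gives a barrier of 42.6 kcal/mol in the gas phase and of 47.5 kcal/mol in a conductor-like polarizable continuum model of acetonitrile: the change of medium shifts the barrier by +4.9 kcal/mol. In the class as counted, 245 steps, the shifts centre on a median of +5.1 kcal/mol, with eight of ten inside +4.0 kcal/mol to +6.0 kcal/mol; this step belongs to those counted and lies within that span. Should a further step of the class come up, its barrier in the gas phase plus 5.1 kcal/mol stands for the one in the conductor-like model of acetonitrile, the margin being 1.1 kcal/mol (so far does the span reach from its median); what the margin covers is the shift's spread among the counted steps, not a model's error. On the present step 42.6 kcal/mol plus 5.1 kcal/mol comes out at 47.7 kcal/mol, and the calculation in the conductor-like model of acetonitrile has 47.5 kcal/mol, so that 0.2 kcal/mol lies between the two, inside the margin; with nothing added the gap would be 4.9 kcal/mol.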